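`COC(=O)[c:7]1c(=O)o[cH:2][cH:6][cH:5]1.COC[CH:9]=[CH2:3]`

Two bonds have to be made, C7-C9 and C2-C3, and as drawn none has to be broken. The reaction as drawn is `COC(=O)[c:7]1c(=O)o[cH:2][cH:6][cH:5]1.COC[CH:9]=[CH2:3]>>COC[C@@H:9]1[C@@:7]2(C(=O)OC)C(=O)O[C@H:2]([CH:6]=[CH:5]2)[CH2:3]1`.

The step drawn here, read from left to right, is a Diels-Alder reaction of a 2-pyrone with an alkene.

The ring of `COC(=O)c1cccoc1=O` has six atoms. Read along its labels in `COC(=O)[c:7]1c(=O)o[cH:2][cH:6][cH:5]1`: C7 carries the ester group and is bonded to the ring carbonyl carbon, which is joined to the ring oxygen. That oxygen is bonded to C2, and C2 is linked to C7 through C6 and C5. C2, C6 and C5 each carry one hydrogen. In `COC[CH:9]=[CH2:3]`, C9 carries the methoxymethyl group and C3 is the methylene end of the double bond.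

The labels of `COC[C@@H:9]1[C@@:7]2(C(=O)OC)C(=O)O[C@H:2]([CH:6]=[CH:5]2)[CH2:3]1` show where each atom goes. C9 is now bonded to C7, and C3 to C2, so a new ring closes through C7, C5, C6, C2, C3 and C9. The ring carbonyl carbon and the ring oxygen remain as a bridge from C7 to C2. The ester group stays on C7, and the methoxymethyl group stays on C9. In the drawing, C9-C3 drops to a single bond, C7-C5 and C6-C2 drop to single bonds, and C5-C6 rises to a double bond.

To follow this along the path, energies and bond orders are needed. Unless something else is named, an energy here is an electronic energy at B3LYP-D3(BJ)/def2-SVP in the gas phase, and a barrier is counted from the complex of the two partners. By bond order is meant the Wiberg bond order in the IAO basis. The atoms to look at are C7 and C9, then C2 and C3. At 1% of the stretch of the path in which the bonds change the electronic energy at B3LYP-D3(BJ)/def2-SVP in the gas phase is 8.2 kcal/mol above the complex of the two partners, with C7-C9 at 2.79 Å (bond order 0.04), C2-C3 at 2.62 Å (0.06).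

Where does the transition state lie? The transition state lies at 45% of the stretch of the path in which the bonds change.

What lengths do C7-C9 and C2-C3 have at that place? At 45% of the stretch of the path in which the bonds change the electronic energy at B3LYP-D3(BJ)/def2-SVP in the gas phase is 20.5 kcal/mol above the complex of the two partners, with C7-C9 at 2.40 Å (bond order 0.29), C2-C3 at 2.05 Å (0.46).

How high is the barrier? The climb comes out as a barrier in electronic energy above the complex of the two partners at B3LYP-D3(BJ)/def2-SVP in the gas phase that comes to 20.5 kcal/mol, beside a barrier in electronic energy above the complex of the two partners at ωB97M-V/def2-TZVP//B3LYP-D3(BJ)/def2-SVP in the gas phase that comes to 23.1 kcal/mol.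

How far have the two forming bonds changed at the transition state? The two forming bonds have made 39% of their change in bond order at the transition state, on average: by that measure (under 40% early, over 60% late) it is early; where it lies on the way, in per cent of the stretch, is another measure.

Along the path the bonds change in one stage. Then the bonds to look at are C7-C9 and C2-C3. At 77% of the stretch of the path in which the bonds change the electronic energy at B3LYP-D3(BJ)/def2-SVP in the gas phase is 3.7 kcal/mol above the complex of the two partners, with C7-C9 at 2.10 Å (bond order 0.65), C2-C3 at 1.64 Å (0.90).

The point at 77% of that stretch is not the path's end: its energy stands 23.2 kcal/mol above the minimum at the product end of the path. The path as a whole has a reaction energy in electronic energy between the minima at the two ends of the path at B3LYP-D3(BJ)/def2-SVP in the gas phase that comes to -19.5 kcal/mol. With the geometries unchanged, a better level, ωB97M-V/def2-TZVP, gives this step a reaction energy of -26.6 kcal/mol.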